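The task is to follow the step `CC(C)(C)[N+:8](=[CH2:3])[O-:9].C[CH:5]=[CH2:1]>>CC(C)(C)[N:8]1[CH2:3][C@H:5](C)[CH2:1][O:9]1` along its path, from the reactant end to the product end, and to say how high the barrier stands and where the transition state lies.

Five atoms make up the ring in which the bonds change: C3, N8 and O9 come from the nitrone `[CH2:3]=[N+:8]([O-:9])C(C)(C)C`, C5 and C1 from the alkene `[CH2:1]=[CH:5]C`. The step drawn here, read from left to right, is a 1,3-dipolar cycloaddition of a nitrone to an alkene. In the nitrone, C3 is a methylene carbon joined to N8 by a double bond, N8 carries the tert-butyl group and a formal positive charge, and O9, bound to N8, carries a formal negative charge. In the alkene, C5 bears the methyl group, and a double bond joins it to the methylene end C1.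

The product `C[C@@H:5]1[CH2:1][O:9][N:8](C(C)(C)C)[CH2:3]1` shows what has to happen. It holds a ring of five atoms, drawn with N8 bonded to C3 and O9, C3 to C5, C5 to C1 and C1 to O9, and it has no formal charges. Two bonds form: C3-C5 and O9-C1. C3-N8 drops to a single bond, and C5-C1 drops to a single bond. The methyl group stays on C5, which now lies in the ring between C3 and C1, and the tert-butyl group stays on N8. The path followed here passes through the exo transition state.

Two conventions apply from here on. Energies are given in electronic energy at B3LYP-D3(BJ)/def2-SVP in the gas phase and a barrier is counted from the complex of the two partners, unless something else is named. The charges are IAO charges and the bond orders are of Wiberg's kind, in the IAO basis.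

The pairs of atoms to watch are C3 with C5 and O9 with C1. 1% into the stretch of the path in which the bonds change, the electronic energy at B3LYP-D3(BJ)/def2-SVP in the gas phase stands at 4.9 kcal/mol above the complex of the two partners; C3-C5 is 2.77 Å long (bond order 0.05), O9-C1 is 2.58 Å long (0.06).

How high is the barrier on this path? The calculation gives a barrier that comes to 15.8 kcal/mol above the complex of the two partners, in electronic energy at B3LYP-D3(BJ)/def2-SVP in the gas phase. Beside it stands a barrier that comes to 18.9 kcal/mol above the complex of the two partners, in electronic energy at ωB97M-V/def2-TZVP//B3LYP-D3(BJ)/def2-SVP in the gas phase.

Where does the transition state lie? The transition state is reached at 51% of the stretch of the path in which the bonds change.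

How far have the two forming bonds come in bond order at that point? At the transition state the two forming bonds stand, on average, at 41% of their change in bond order; under 40% counts as early and over 60% as late, so it is central; the per cent of the stretch measures something else, the place on the way. The path runs in one stage.

C3-C5 and O9-C1 are the bonds to read once more. 51% into the stretch of the path in which the bonds change, the electronic energy at B3LYP-D3(BJ)/def2-SVP in the gas phase stands at 15.8 kcal/mol above the complex of the two partners; C3-C5 is 2.11 Å long (bond order 0.43), O9-C1 is 2.13 Å long (0.37). From the point at 51% of that stretch the energy has 37.5 kcal/mol yet to fall to the minimum at the product end of the path. The whole step comes with a reaction energy of -21.7 kcal/mol between the minima at the two ends of the path, in electronic energy at B3LYP-D3(BJ)/def2-SVP in the gas phase.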